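Start with the two molecules as drawn. In `O=C1CC[N+:6](=[CH2:1])[N-:2]1` the positive nitrogen N6 carries the methylene carbon C1 by a double bond, and N6 is bonded to the negative nitrogen N2. N2 in turn stands next to the carbonyl carbon of the ring, and two methylene groups lead from that carbon back to N6. In `CO[CH:5]=[CH2:7]` the methoxy group sits on C5, while C7 is the bare methylene end of the double bond.

Which end of the alkene goes to which end of the dipole? C1 and N2 must each find a carbon of the second molecule, and two bonds form either way. One way runs `O=C1CC[N+:6](=[CH2:1])[N-:2]1.CO[CH:5]=[CH2:7]>>CO[C@@H:5]1[CH2:1][N:6]2CCC(=O)[N:2]2[CH2:7]1`. There C1-C5 and N2-C7 form, and the methoxy-bearing carbon ends up bonded to C1. The other way runs `O=C1CC[N+:6](=[CH2:1])[N-:2]1.CO[CH:5]=[CH2:7]>>CO[C@H:5]1[N:2]2C(=O)CC[N:6]2[CH2:1][CH2:7]1`. There C1-C7 and N2-C5 form, and the methoxy-bearing carbon ends up bonded to N2. Each way comes in an exo and an endo form, four paths in all from the same two molecules.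

What could the structures alone say about the four paths? The forecaster reasoned that C1 would be the electrophilic end of the first molecule and N2 its nucleophilic end. It reasoned that the methoxy group would push electron density onto C7, and that C5 would best tolerate positive charge. The forecaster expected that C1 would therefore pair with C7 and N2 with C5. The forecaster expected that both paths with the substituted carbon at nitrogen would lie below both paths with the substituted carbon at carbon. The forecaster thought that the endo approach would bring the methoxy group close to the ring. It expected that exo would therefore lie below endo in each pair.

What follows is electronic energy at ωB97M-V/def2-TZVP on geometries from B3LYP-D3(BJ)/def2-SVP in the gas phase, with each barrier counted from the separated molecules, wherever nothing else is named. As to the four barriers, the blind forecast that the barriers would rise in the order the exo substituted carbon at nitrogen path, the endo substituted carbon at nitrogen path, the exo substituted carbon at carbon path and the endo substituted carbon at carbon path does not hold: in rising order of the barrier in electronic energy above the separated molecules at ωB97M-V/def2-TZVP//B3LYP-D3(BJ)/def2-SVP in the gas phase: the exo substituted carbon at nitrogen path, 6.2 kcal/mol; the endo substituted carbon at nitrogen path, 9.7 kcal/mol; the endo substituted carbon at carbon path, 15.4 kcal/mol; the exo substituted carbon at carbon path, 16.5 kcal/mol.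

How far has each path come at its transition state? Bond orders are Wiberg bond orders in the IAO basis, at B3LYP-D3(BJ)/def2-SVP. The optimised structure has C1-C5 at 2.09 Å and N2-C7 at 2.18 Å at the transition state of the exo substituted carbon at carbon path. On average the two forming bonds stand at 41% of their change in bond order, and the transition state of the exo substituted carbon at carbon path is central.

Turning to nitrogen, the computed structure has C1-C7 at 2.06 Å and N2-C5 at 2.49 Å at the transition state of the endo substituted carbon at nitrogen path. At the transition state of the endo substituted carbon at nitrogen path, N2-C5 is less advanced than C1-C7. On average the two forming bonds stand at 33% of their change in bond order at the transition state of the endo substituted carbon at nitrogen path, and the transition state of the endo substituted carbon at nitrogen path is early.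

Back at carbon, the saddle point has C1-C5 at 2.11 Å and N2-C7 at 2.27 Å at the transition state of the endo substituted carbon at carbon path. On average the two forming bonds stand at 36% of their change in bond order, and the transition state of the endo substituted carbon at carbon path is early.

The remaining path, again at nitrogen, comes to C1-C7 at 2.14 Å and N2-C5 at 2.46 Å at the transition state of the exo substituted carbon at nitrogen path. At the transition state of the exo substituted carbon at nitrogen path, C1-C7 is further along than N2-C5. On average the two forming bonds stand at 29% of their change in bond order at the transition state of the exo substituted carbon at nitrogen path, and the transition state of the exo substituted carbon at nitrogen path is early.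

The two paths at nitrogen make the same two bonds and go by the names exo and endo. Between them, the exo substituted carbon at nitrogen path is favoured over the endo substituted carbon at nitrogen path, of the paths computed. The barrier in electronic energy above the separated molecules at ωB97M-V/def2-TZVP//B3LYP-D3(BJ)/def2-SVP in the gas phase of the exo substituted carbon at nitrogen path lies 3.5 kcal/mol below that of the endo substituted carbon at nitrogen path.

How evenly do the two forming bonds advance on the four paths? In rising order of the synchronicity at the transition state: the endo substituted carbon at nitrogen path, 0.64, and the exo substituted carbon at nitrogen path, 0.64, about the same; the endo substituted carbon at carbon path, 0.85, and the exo substituted carbon at carbon path, 0.88, about the same.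

Does the share of bond change made at the transition state go along with the barrier? 

Among the four paths, in every pair that differs in both, the lower barrier in electronic energy above the separated molecules at ωB97M-V/def2-TZVP//B3LYP-D3(BJ)/def2-SVP in the gas phase goes with the smaller mean share of their change in bond order that the two forming bonds have made at the transition state; in three further pairs the barrier differs though that share does not.

Now the reaction energies. In rising order of the reaction energy in electronic energy between the separate, relaxed molecules of the two sides at ωB97M-V/def2-TZVP//B3LYP-D3(BJ)/def2-SVP in the gas phase: the endo substituted carbon at nitrogen path, -46.6 kcal/mol, and the exo substituted carbon at nitrogen path, -46.6 kcal/mol, about the same; the endo substituted carbon at carbon path, -41.8 kcal/mol; the exo substituted carbon at carbon path, -40.0 kcal/mol.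

Does the reaction energy go along with the barrier here? 

Among the four paths, in every pair that differs in both, the lower barrier in electronic energy above the separated molecules at ωB97M-V/def2-TZVP//B3LYP-D3(BJ)/def2-SVP in the gas phase goes with the lower reaction energy between the separate, relaxed molecules of the two sides; in one further pair the barrier differs though the reaction energy does not.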